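Read the drawing first: `CC(=O)C1(C)CC[C:8](=[O+:1][O-:9])CC1>>CC(=O)C1(C)CC[C:8]2(CC1)[O:1][O:9]2`. The step drawn here, read from left to right, is a closure of a carbonyl oxide to a dioxirane. C8 sits in a six-membered carbon ring and carries no hydrogen; its neighbours in the ring are two methylene groups, and a second pair of methylene groups links those to a quaternary ring carbon bearing a methyl group and an acetyl group. Outside the ring, C8 is double-bonded to O1, and O1 is single-bonded to O9. O1 carries a formal positive charge, O9 a formal negative charge. O9 is the end of the chain and bears nothing else. In the step, the free end O9 bonds onto the carbon that already holds O1: C8-O9 forms, and C8-O1 drops to a single bond. The new ring in the product has three atoms, C8, O1 and O9, and it shares only C8 with the six-membered ring. C8 now bears two oxygens and two methylene groups, each oxygen has two bonds, and neither carries a formal charge. Barriers from the reactant at its lowest located minimum, in electronic energy, in the gas phase, on geometries optimised at B3LYP-D3(BJ)/def2-SVP. From B3LYP/def2-SVP to B3LYP-D3(BJ)/def2-SVP this step's barrier goes from 25.0 kcal/mol to 24.4 kcal/mol: by -0.6 kcal/mol. Eight of ten of the 32 steps of its class computed alike show a move between -0.9 kcal/mol and +0.3 kcal/mol, with a median of 0.0 kcal/mol: this step lies inside that span. At 0.0 kcal/mol the class's median move adds little, so the allowance matters most; take what B3LYP/def2-SVP gives for the barrier of a next step computed alike, add the class's median, and the result estimates the B3LYP-D3(BJ)/def2-SVP barrier within an allowance of 0.9 kcal/mol: it held in eight of ten or more of these steps. This step's own barriers, 25.0 kcal/mol at B3LYP/def2-SVP and 24.4 kcal/mol at B3LYP-D3(BJ)/def2-SVP, differ by 0.6 kcal/mol; with the median added the sum reads 25.0 kcal/mol and misses by 0.6 kcal/mol: within the allowance. This step belongs to the 32 steps counted.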